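Which bonds have to be made here and which broken, atom by atom? Read them off the reaction as drawn: `COC[C@@]1(C)C[C@@H:5]2[CH:8]=[N:2][C@@:4]1(C)[N:1]=[N:6]2>>COC[C@@]1(C)C[CH:5]=[CH:8][N:2]=[C:4]1C.[N:6]#[N:1]`. Two bonds break, C4-N1 and N6-C5, and no new bond forms between atoms that stood apart in the reactant.

So what is the reactant? Take `COC[C@@]1(C)C[C@@H:5]2[CH:8]=[N:2][C@@:4]1(C)[N:1]=[N:6]2` and walk round it. C4 and C5 are its two bridgeheads, and three bridges of two atoms each run between them. One is N1 and N6, joined by a double bond, with N1 on C4 and N6 on C5. Another is N2 and C8, also joined by a double bond, with N2 on C4 and C8 on C5. The remaining bridge is all carbon: a quaternary carbon on C4 and a methylene group on C5. Any two of these bridges, with C4 and C5, close a six-membered ring.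

What comes off? N1 and N6 leave still joined to each other, as dinitrogen, `N#N`. What stays behind is `COC[C@@]1(C)C[CH:5]=[CH:8][N:2]=[C:4]1C`, with one six-membered ring made of C4, N2, C8, C5, the methylene group and the quaternary carbon.

As drawn, from left to right, this step is a retro-Diels-Alder loss of dinitrogen from the bicyclic adduct of an azine and an alkene.

Now look at the bonds that stay. N1-N6 rises to a triple bond. Inside the ring that remains, C8-N2 drops to a single bond, while C4-N2 and C5-C8 each rise to a double bond.

What does this step carry at the reacting atoms? C4 bears a methyl group, and its other neighbours are N1, N2 and the quaternary carbon, so it has no hydrogen. C5 bears one hydrogen, and its other neighbours are N6, C8 and the methylene group. C8 bears one hydrogen as well. N1, N6 and N2 bear no substituent at all. So the two breaking bonds differ as drawn: C4-N1 ends at a carbon with a methyl group, N6-C5 at a carbon with a hydrogen.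

And next door? The quaternary carbon beside C4 carries a methyl group and a methoxymethyl group. The methylene group beside C5 carries only its two hydrogens. C4 and C5 are stereocentres in the reactant; in the product the quaternary carbon is the one stereocentre left.

How far a bond has come means the share that it has made of its change in Wiberg bond order between the path's two ends; energies are electronic, at B3LYP-D3(BJ)/def2-SVP, in the gas phase, counted from the minimum at the reactant end of the path. 7.1 kcal/mol is the barrier, -34.6 kcal/mol the reaction energy. The saddle point in numbers: C4-N1 1.82 Å (bond order 0.57) and N6-C5 1.83 Å (bond order 0.58). 38%: so far, on the mean, the two breaking bonds have come at the saddle point; over 376 steps of the class, computed alike, the median is 39%, and the middle eight tenths run from 36% to 42%: this step lies inside that span. Of these steps the half with a reaction energy of -35.3 kcal/mol or under has its saddle points at a median of 38%, the other half at 39%: within a point of each other: in this class the two halves do not part; this step is of the less downhill half. Three classes, computed alike and ordered by their median reaction energies, each with that median and, behind it, the median of how far the bonds have come at its saddle points: this step's class, 376 steps: -35.3 kcal/mol, 39%; a [3,3]-sigmatropic rearrangement of an allylic imidate to an amide (the Overman type), 221 steps: -20.4 kcal/mol, 44%; a 1,3-silyl shift of an allylsilane, 181 steps: +4.2 kcal/mol, 51%. Eight of ten or more of the steps of this step's class keep within 3 points of its median; allow for as much on a next step of the class.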